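The amine `C[CH2:2][NH:6][C:8](C)(C)[CH3:5]` carries two different groups on N6. On one side stands an ethyl group, whose carbon C2 is bonded to N6, to a methyl group and to the hydrogen H2. On the other side stands a tertiary butyl group, whose central carbon C8 is bonded to N6 and to three methyl groups, one of them C5. In the step `C[CH2:2][NH:6][C:8](C)(C)[CH3:5]>>C/[CH:2]=[NH+:6]\[C-:8](C)C.[CH4:5]` the bond C2-H2 breaks, the bond C8-C5 breaks and the bond C5-H2 forms, so that C5 departs with H2 as methane, `[CH4:5]`. What remains is `C/[CH:2]=[NH+:6]\[C-:8](C)C`, drawn with a positive formal charge on N6, a negative one on C8 and a double bond between C2 and N6. The reacting atoms C2, N6, C8, C5 and H2 form a ring of five atoms at the transition state.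

From the structures alone, a forecaster expected a costly step. The forecaster reasoned that the hydrogen has to cross a cramped ring of atoms, and that the electrons of the departing methyl group would stay on C8 with nothing but two methyl groups beside them, mistakenly leaving out the positively charged N6 that is also bonded to C8. It reasoned that the products should therefore lie high above the amine, and that the transition state should carry much of that cost and lie late. The forecaster pictured the lone pair on N6 helping H2 away from C2. The hydrogen was thus expected to move ahead of the carbon-carbon cleavage, so that the passage would run in two stages: transfer of the hydrogen, then rupture of the bond to the methyl carbon.

Two conventions are needed to follow the path. For the energies, unless something else is named, an energy here is an electronic energy at B3LYP-D3(BJ)/def2-SVP in the gas phase, and a barrier is counted from the minimum at the reactant end of the path. For the bonds, bond orders are Wiberg bond orders in the IAO basis.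

The place to look near the reactant end is the contact between C5 and H2 and the two bonds that are to be given up: at 3% of the stretch of the path in which the bonds change the electronic energy at B3LYP-D3(BJ)/def2-SVP in the gas phase is 35.1 kcal/mol above the minimum at the reactant end of the path, with C5-H2 at 2.25 Å (bond order 0.01), C8-C5 at 2.02 Å (0.84), C2-H2 at 1.10 Å (0.92). What matters next is where along this stretch the top of the profile is met. In the calculation, the transition state lies at 65% of the stretch of the path in which the bonds change. On the position, the blind forecast that the transition state would be late does not hold: judged by how far the bond changes have come, the transition state is central.

The height of that top comes out as a 74.9 kcal/mol barrier in electronic energy above the minimum at the reactant end of the path at B3LYP-D3(BJ)/def2-SVP in the gas phase. A single-point refinement on the same geometry gives an 83.9 kcal/mol barrier in electronic energy above the minimum at the reactant end of the path at ωB97M-V/def2-TZVP//B3LYP-D3(BJ)/def2-SVP in the gas phase. The blind forecast of 74.0 kcal/mol for the barrier in electronic energy above the minimum at the reactant end of the path at B3LYP-D3(BJ)/def2-SVP in the gas phase lies 0.9 kcal/mol under the calculated value and counts as a hit.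

How do the three bonds share the passage? For the two bonds to the migrating hydrogen, along the path C5-H2 and C2-H2 change together. For the saddle point itself the computed bond orders show that at the transition state, C2-H2 is less advanced than C8-C5. Regarding the sequence of hydrogen loss and carbon-carbon cleavage, the blind forecast that C2-H2 would change before C8-C5 along the path has the numbers leaning against it: they put C8-C5 ahead, though not by enough on every measure for a firm call. As to the number of stages, the forecast that the path would run in two stages does not hold: along the path the bonds change in one stage.

It remains to look at methane and the fragment it leaves, close to the product end of the stretch: at 98% of the stretch of the path in which the bonds change the electronic energy at B3LYP-D3(BJ)/def2-SVP in the gas phase is 51.1 kcal/mol above the minimum at the reactant end of the path, with C5-H2 at 1.09 Å (bond order 0.90), C8-C5 at 2.81 Å (0.03), C2-H2 at 1.93 Å (0.07).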